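`C[C@@H](CC(=O)O[C@@H]1[C@@H:1]([C@H:4]([O:5][C:2](=[O:3])C)CO)O[C@H]2OC(C)(C)O[C@@H]12)c1ccccc1`

Notes on this step, reading the drawing before anything else. C4 carries an acetate through O5, a hydroxymethyl group and one hydrogen, and it is bonded to C1. C1 is a ring carbon that bears H1 and the ring oxygen. In the acetate, C2 is the carbonyl carbon, O3 the carbonyl oxygen and O5 the ester oxygen. The next ring carbon along holds a second ester, with a phenyl group on its acyl chain, and that ester sits outside the bonds that change.

The reaction as drawn: `C[C@@H](CC(=O)O[C@@H]1[C@@H:1]([C@H:4]([O:5][C:2](=[O:3])C)CO)O[C@H]2OC(C)(C)O[C@@H]12)c1ccccc1>>[O:5]=[C:2]([OH:3])C.[C@H]12O/[C:1](=[CH:4]\CO)[C@H]([C@@H]2OC(C)(O1)C)OC(=O)C[C@H](C)c1ccccc1`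

In kind, the step is a loss of acetic acid from an acetate.

Two bonds break, O5-C4 and C1-H1, and one forms, O3-H1. So H1 moves from C1 to O3. C4-C1 rises to a double bond, C2-O3 drops to a single bond, and C2-O5 becomes double.

What would one expect from these structures? The forecaster pictured O3 reaching back to take H1 from C1. The forecaster expected the stretch of the carbon-oxygen bond to be the most advanced change. It reasoned that C4 would carry partial positive charge, and that the acetate fragment would carry negative charge. That charge should make O3 basic enough to take the proton. A secondary carbon at C4 should lower the barrier. The hydroxymethyl group should work slightly against the positive charge by withdrawing electrons. The ring oxygen on C1 should stabilise the new double bond. The many oxygens of the sugar framework should offset part of that gain. The forecaster expected the proton to be near the middle of its transfer.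

Now the geometry. In the reactant the calculation returns O5-C4 at 1.45 Å at the reactant end and C1-H1 at 1.09 Å at the reactant end. The computed saddle point has lengths of 1.35 Å for O3-H1 and 2.08 Å for O5-C4 and 1.28 Å for C1-H1. The forecast of 1.32 Å for O3-H1 turned out 0.03 Å too short. Turning to the carbon side of the proton, the guess of 1.30 Å for C1-H1 lay 0.02 Å too long. Acetic acid in the products carries O3-H1 at 0.98 Å at the product end.

The bond orders are Wiberg's, computed with GFN2-xTB. The three bonds that form or break come out as O3-H1 with a bond order of 0.33 in the transition structure, O5-C4 with a bond order of 0.29 and C1-H1 with a bond order of 0.48. Around them the calculation gives C2-O3 with a bond order of 1.43, C2-O5 with a bond order of 1.46 and C4-C1 with a bond order of 1.32.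

How high is the step? Here counting starts at the minimum on the reactant side, in gas-phase electronic energy. The source of both energies and geometries is OrbMol v2 (a neural network potential). The potential was fitted to ωB97M-V in def2-TZVPD. A small network trained on related steps at the potential's target DFT level corrected each electronic energy. For this step the computation gives a barrier that comes to 46.6 kcal/mol. The blind guess of 47.0 kcal/mol for the barrier was 0.4 kcal/mol too high. On the product side the computed result is a reaction energy that comes to 0.8 kcal/mol between the two end minima, where the products lie together as one complex. The path was followed from a single starting conformer. Zero-point energy is left out of the electronic energies, while a hydrogen moves in this step. Not drawn is a hydrogen bond at the transition state and at the end, from a hydroxyl hydrogen to O5.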